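In `CC(=O)/[CH:5]=[N+:2](\C)[CH2-:1]` the nitrogen atom N2 carries a methyl group and the formal positive charge, and it stands between two carbon atoms. C1 is a methylene end that carries the formal negative charge. C5, double-bonded to N2 as drawn, holds one hydrogen and bears an acetyl group. In `C/[CH:9]=[CH:8]/C(F)(F)F` the double bond C8-C9 has one substituent at each carbon: C9 bears a methyl group and C8 bears a trifluoromethyl group, and the two groups are drawn trans across it. Set side by side, the two partners give `CC(=O)/[CH:5]=[N+:2](\C)[CH2-:1].C/[CH:9]=[CH:8]/C(F)(F)F>>CC(=O)[C@H:5]1[N:2](C)[CH2:1][C@@H:9](C)[C@@H:8]1C(F)(F)F`.

As drawn, from left to right, this step is a 1,3-dipolar cycloaddition of an azomethine ylide to an alkene.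

Two bonds form, C5-C8 and C1-C9. They join the carbon with the acetyl group to the carbon with the trifluoromethyl group, and the methylene end to the carbon with the methyl group. C8-C9 and N2-C5 each drop to a single bond. The product holds a saturated ring of five atoms, one of them nitrogen. In that ring the acetyl group and the trifluoromethyl group stand on neighbouring carbons, and the methyl group stands on the next carbon along. The transition state on this path is endo, with the methyl group on C9 as the reference group, and s-cis at the carbonyl group on C5. The structures leave open where the transition state lies, how high the barrier stands, and how far the two forming bonds have changed there.

In what comes next, energies are given in electronic energy at B3LYP-D3(BJ)/def2-SVP in the gas phase and a barrier is counted from the complex of the two partners, unless something else is named. Bond orders are Wiberg bond orders in the IAO basis.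

The atoms to look at on the climb are C5 with C8 and C1 with C9. 24% of the way along the stretch of the path in which the bonds change, the electronic energy at B3LYP-D3(BJ)/def2-SVP in the gas phase lies 4.8 kcal/mol above the complex of the two partners; C5-C8 measures 2.66 Å (bond order 0.15), C1-C9 measures 2.37 Å (0.23). Where does the transition state lie? The transition state comes at 33% of the stretch of the path in which the bonds change. How high does it stand? The calculation gives a barrier of 5.4 kcal/mol at B3LYP-D3(BJ)/def2-SVP in the gas phase, in electronic energy, above the complex of the two partners. Beside it stands a barrier of 7.9 kcal/mol at ωB97M-V/def2-TZVP//B3LYP-D3(BJ)/def2-SVP in the gas phase, in electronic energy, above the complex of the two partners. How far have the two forming bonds changed at that point? The two forming bonds have made 27% of their change in bond order at the transition state, on average: by that measure (under 40% early, over 60% late) it is early; where it lies on the way, in per cent of the stretch, is another measure. The path has a single stage.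

Past the saddle point, the pairs to look at are again C5 with C8 and C1 with C9. 99% of the way along the stretch of the path in which the bonds change, the electronic energy at B3LYP-D3(BJ)/def2-SVP in the gas phase lies 29.3 kcal/mol below the complex of the two partners; C5-C8 measures 1.73 Å (bond order 0.87), C1-C9 measures 1.56 Å (0.96). The path goes on beyond the point at 99% of that stretch: the energy there is still 13.2 kcal/mol above the minimum at the product end of the path. The step has a reaction energy of -42.5 kcal/mol at B3LYP-D3(BJ)/def2-SVP in the gas phase, in electronic energy, between the minima at the two ends of the path. For steps of this kind the more reliable ωB97M-V/def2-TZVP puts the reaction energy about 9 kcal/mol lower than B3LYP-D3(BJ)/def2-SVP does, which would make it about -52 kcal/mol for this step.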